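Start with what sits around the reacting atoms in `CCC[N+:7](=[CH2:1])[C-:2](C(C)=O)[C:9](C)=[O:6]>>CCC[N:7]1[CH2:1][O:6][C:9](C)=[C:2]1C(C)=O`. As drawn, from left to right, this step is a ring closure of an acyl azomethine ylide to a 4-oxazoline. In the reactant, `[CH2:1]=[N+:7](CCC)[C-:2](C(C)=O)[C:9](C)=[O:6]`, N7 carries a propyl group and a formal positive charge, and a double bond joins it to C1, a methylene carbon with two hydrogens. The same nitrogen has a single bond to C2, which carries the formal negative charge and two acetyl groups. One of those acetyl groups takes part in the step: C9 is its carbonyl carbon, with a methyl group on it, and O6 is its oxygen, double-bonded to C9. The bond that forms is C1-O6, joining the methylene carbon to the acetyl oxygen. N7-C1 drops to a single bond, C9-O6 drops to a single bond, and C2-C9 rises to a double bond. The product, `CCC[N:7]1[CH2:1][O:6][C:9](C)=[C:2]1C(C)=O`, has a new five-membered ring. In it C1 bears N7 and O6, C9 bears O6 and the methyl group, C2 bears N7 and the other acetyl group, and N7 and C2 carry no formal charge. Geometries from B3LYP-D3(BJ)/def2-SVP; on them electronic energies in the gas phase, barriers from the reactant at its lowest located minimum. The barrier of this step: 1.8 kcal/mol at B3LYP-D3(BJ)/def2-SVP; 2.2 kcal/mol at B3LYP-D3(BJ)/def2-TZVP; the move, +0.4 kcal/mol. The median move among 55 steps of its class computed alike is -0.4 kcal/mol; the middle eight tenths reach from -1.2 kcal/mol to +0.2 kcal/mol: this step lies over the upper end of that span. At -0.4 kcal/mol the class's median move adds little, so the allowance matters most; on a next step computed alike the B3LYP-D3(BJ)/def2-SVP barrier and the class's median together estimate the barrier that B3LYP-D3(BJ)/def2-TZVP would give, allowance 0.8 kcal/mol: among the steps counted the allowance covered eight of ten or more. Taken as it is, this step's barrier at B3LYP-D3(BJ)/def2-SVP misses the one at B3LYP-D3(BJ)/def2-TZVP by 0.4 kcal/mol; after the median is added the sum, 1.4 kcal/mol, stands 0.8 kcal/mol away, within the allowance; on this step the median added makes the miss larger, not smaller; that allowance is the span's longer side from the median: a step can lie beyond the end nearer the median and within the allowance. This step is itself among the 55 steps counted.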